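Student: In `[H]/N=[CH:3]/[O:5][C:2](=O)[NH2:8]>>O=[C:2]=[O:5].[NH-][CH+:3][NH2:8]`, how does the amino group get from one carbon to the other, and what does the trip cost?

Tutor: Let us start with what the drawing of `[H]/N=[CH:3]/[O:5][C:2](=O)[NH2:8]` tells us. C3 is an imine carbon: it carries one hydrogen, a double bond to an unlabelled nitrogen that has its own hydrogen, and a single bond to O5. O5 is the bridge to C2. C2 is a carbonyl carbon, with a double bond to an unlabelled oxygen and a single bond to the amino nitrogen N8. The chain C3, O5, C2, N8 is therefore unbroken, and N8 and C3 are its two ends.

Now the products, `O=[C:2]=[O:5]` and `[NH-][CH+:3][NH2:8]`. In the second one N8 is attached to C3, so N8-C3 forms. N8-C2 breaks, and O5-C3 breaks. O5 leaves with C2, and C2-O5 rises to a double bond, while the double bond from C3 to the unlabelled nitrogen drops to a single bond in the charge-separated form that is drawn. With the ends of the chain joining, the reacting atoms form a ring of four atoms at the transition state.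

That leaves several things open. How high is the barrier? Where on the path does the transition state lie? Do the two bonds at C3 change one after the other or not?

Two conventions are needed for the walk along the path. For the energies, the level is B3LYP-D3(BJ)/def2-SVP in the gas phase and the energies are given in electronic energy, unless something else is named; a barrier is counted from the minimum at the reactant end of the path. For the bonds, by bond order is meant the Wiberg bond order in the IAO basis.

Look at the reactant side of the climb, and watch the distance between N8 and C3 next to the two bonds that are to break: at 25% of the stretch of the path in which the bonds change the electronic energy at B3LYP-D3(BJ)/def2-SVP in the gas phase is 20.8 kcal/mol above the minimum at the reactant end of the path, with N8-C3 at 2.26 Å (bond order 0.06), N8-C2 at 1.41 Å (1.06), O5-C3 at 1.42 Å (0.92).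

Where is the top? In the calculation, the transition state lies at 53% of the stretch of the path in which the bonds change. The climb to it is a barrier in electronic energy above the minimum at the reactant end of the path at B3LYP-D3(BJ)/def2-SVP in the gas phase that comes to 54.0 kcal/mol. A single-point energy on the same geometries yields a barrier in electronic energy above the minimum at the reactant end of the path at ωB97M-V/def2-TZVP//B3LYP-D3(BJ)/def2-SVP in the gas phase that comes to 51.7 kcal/mol.

Beyond the top, the thing to inspect is what still ties the carbon dioxide fragment to the rest of the molecule, through O5 on one side and through N8 on the other: at 75% of the stretch of the path in which the bonds change the electronic energy at B3LYP-D3(BJ)/def2-SVP in the gas phase is 31.5 kcal/mol above the minimum at the reactant end of the path, with N8-C3 at 1.49 Å (bond order 0.92), N8-C2 at 1.71 Å (0.52), O5-C3 at 2.06 Å (0.12).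

Your question about the amino group comes down to C3, which gives up O5 and takes on N8. On the timing of those two events, the computed bond orders say that along the path O5-C3 and N8-C3 change together.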